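`[H]/N=C1/C[O:5][C@H:7]([CH3:8])[O:4]1`

Let us start with the bonds, since you can read them straight off the drawing. C7-H7 breaks, C8-C7 breaks, and C8-H7 forms. Here is the whole step with its labels: `[H]/N=C1/C[O:5][C@H:7]([CH3:8])[O:4]1>>[H]/N=C1/C[O+:5]=[C-:7][O:4]1.[CH4:8]`.

Look at where these atoms sit in the reactant `[H]/N=C1/C[O:5][C@H:7]([CH3:8])[O:4]1`. C7 is a ring carbon held between the two ring oxygens O5 and O4, and it carries both the hydrogen H7 and the methyl carbon C8. What leaves, then? The methyl group takes H7 with it and departs as methane, `C`. What stays is the ring `[H]/N=C1/C[O+:5]=[C-:7][O:4]1`, in which C7 has only its two oxygen neighbours and is drawn with a formal negative charge next to a formally positive O5. The imine group on the other side of the ring is drawn the same on both sides of the arrow.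

How do three atoms manage this exchange? At the saddle point the reacting atoms C7, H7 and C8 form a ring of three atoms. That saddle point, and the minima on both sides of it, were optimised at B3LYP-D3(BJ)/def2-SVP in the gas phase.

Now you need an energy, and an energy needs a convention. In what follows, energies are given in electronic energy at B3LYP-D3(BJ)/def2-SVP in the gas phase, unless something else is named, and a barrier is counted from the minimum at the reactant end of the path.

How high is the climb to that ring of three? For the geometry's own level the calculation gives a barrier of 82.9 kcal/mol in electronic energy above the minimum at the reactant end of the path at B3LYP-D3(BJ)/def2-SVP in the gas phase. And where does the path end? The same calculation gives a reaction energy of 44.0 kcal/mol in electronic energy between the minima at the two ends of the path at B3LYP-D3(BJ)/def2-SVP in the gas phase.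

A barrier always belongs to a level, so ask the next question: what happens to the number when other levels are put on these same optimised structures? Take first the level whose name differs by the dispersion term alone. It yields a barrier of 83.1 kcal/mol in electronic energy above the minimum at the reactant end of the path at B3LYP/def2-SVP//B3LYP-D3(BJ)/def2-SVP in the gas phase, and going from B3LYP-D3(BJ)/def2-SVP to B3LYP/def2-SVP//B3LYP-D3(BJ)/def2-SVP, in electronic energy in the gas phase, moves the barrier, counted from the minimum at the reactant end of the path, by 0.2 kcal/mol, which counts as about the same. For the end of the path it yields a reaction energy of 43.2 kcal/mol in electronic energy between the minima at the two ends of the path at B3LYP/def2-SVP//B3LYP-D3(BJ)/def2-SVP in the gas phase.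

Next come the two levels with another basis set in their names. For one of them the calculation gives a barrier of 88.8 kcal/mol in electronic energy above the minimum at the reactant end of the path at M06-2X/def2-TZVP//B3LYP-D3(BJ)/def2-SVP in the gas phase. Against the starting value, going from B3LYP-D3(BJ)/def2-SVP to M06-2X/def2-TZVP//B3LYP-D3(BJ)/def2-SVP, in electronic energy in the gas phase, raises the barrier, counted from the minimum at the reactant end of the path, by 5.9 kcal/mol. Its answer for the two ends is a reaction energy of 43.4 kcal/mol in electronic energy between the minima at the two ends of the path at M06-2X/def2-TZVP//B3LYP-D3(BJ)/def2-SVP in the gas phase.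

One level remains. Here the calculation gives a barrier of 88.3 kcal/mol in electronic energy above the minimum at the reactant end of the path at ωB97M-V/def2-TZVP//B3LYP-D3(BJ)/def2-SVP in the gas phase, along with a reaction energy of 41.3 kcal/mol in electronic energy between the minima at the two ends of the path at ωB97M-V/def2-TZVP//B3LYP-D3(BJ)/def2-SVP in the gas phase. And the shift? Going from B3LYP-D3(BJ)/def2-SVP to ωB97M-V/def2-TZVP//B3LYP-D3(BJ)/def2-SVP, in electronic energy in the gas phase, raises the barrier, counted from the minimum at the reactant end of the path, by 5.4 kcal/mol.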